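Problem. Take the fragmentation `C[CH:5]([C:8](N)=O)[CH2:4][O:1]O>>N[C:8](=O)[O:1]O.C[CH:5]=[CH2:4]`, in which one molecule gives a peroxy acid amide and propene. How high is the barrier above the reactant, and where does the transition state stand between the two sides? Bond orders (Wiberg, IAO basis) and IAO charges are ours, at B3LYP-D3(BJ)/def2-SVP on the geometries of the RGD1 data set. The saddle point and the energies are that set's own: electronic energies at B3LYP-D3/TZVP in the gas phase, each side as the set optimised it, each molecule on its own. The set assigned the saddle point to this reaction with a trained classifier, and it reports no path followed from it at a DFT level.

Which bonds change? In the reactant `C[CH:5]([CH2:4][O:1]O)[C:8](N)=O`, C5 carries the carbamoyl carbon C8 and the methylene carbon C4, and C4 carries the hydroperoxy oxygen O1. In the products `N[C:8](=O)[O:1]O` and `[CH2:4]=[CH:5]C`, O1 is bonded to C8. C8-O1 forms, C5-C8 breaks and C4-O1 breaks, and C5-C4 rises to a double bond.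

What kind of transition state is this? The reacting atoms O1, C4, C5 and C8 form a ring of four atoms.

What would one expect from the structures alone? The forecaster reasoned that a four-centre exchange between closed-shell sigma bonds should carry a very high barrier. It thought that a lone pair on O1 could attack the carbonyl carbon and soften this, but that donation from the amide nitrogen would weaken the effect. The forecaster judged the hydroperoxy oxygen a poor leaving group from a primary carbon. For the geometry, the forecaster expected C4-O1 to be strongly stretched, with cationic character on C4. It expected C5-C8 to be lengthened but less completely broken, because the carbamoyl carbon should stay bound between C5 and O1 in the tight ring.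

How high is the climb? The calculation gives a barrier above the reactant that comes to 66.9 kcal/mol. On the height: the blind forecast of 88.0 kcal/mol for the barrier lies 21.1 kcal/mol over the calculated value. The two sides differ by a 14.0 kcal/mol reaction energy. For the back reaction there is a 52.9 kcal/mol reverse barrier above the separate products.

How long are the changing bonds at the saddle point? The optimised structure has lengths of 1.69 Å for C8-O1 and 2.00 Å for C5-C8 and 1.89 Å for C4-O1 at the transition state. The forecast of 1.95 Å for C5-C8 is 0.05 Å shorter than the calculated value and counts as a hit. For the carbon-oxygen bond that breaks, the forecast of 2.15 Å for C4-O1 is 0.26 Å longer than the calculated value.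

How far has each bond come? In bond orders, on average the three forming and breaking bonds stand at 55% of their change in bond order, and the saddle point is central.

In short: a barrier of 66.9 kcal/mol above the reactant at B3LYP-D3/TZVP; a central transition state.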